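`CC(=O)/[CH:2]=[CH:3]/[CH:1]=[CH2:7].FC(F)[CH:4]=[O:8]`

An acetyl group sits on C2, one end of the carbon chain C2, C3, C1, C7, and the other end, C7, is a bare methylene. A difluoromethyl group sits on C4, the aldehyde carbon, which carries O8. The reaction as drawn is `CC(=O)/[CH:2]=[CH:3]/[CH:1]=[CH2:7].FC(F)[CH:4]=[O:8]>>CC(=O)[C@@H:2]1[CH:3]=[CH:1][CH2:7][C@H:4](C(F)F)[O:8]1`.

As drawn, from left to right, this step is a hetero-Diels-Alder reaction of a diene with a heterodienophile.

What changes in the drawing? Two bonds form, C7-C4 and C2-O8. C1-C3 rises to a double bond, while C7-C1, C3-C2 and C4-O8 each drop to a single bond. The reacting atoms form a ring of six atoms in an endo transition state.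

What would one expect from these structures alone? The forecaster reasoned that the acetyl group pulled electron density out of the chain, and that the difluoromethyl group and the oxygen left C4 electron-poor as well. The orbital match should then be weak, and the barrier should be raised. The forecaster thought that C4 would still be a good acceptor. The C7-C4 bond could then run ahead of C2-O8, and the forecaster mistakenly thought that the acetyl group could stabilise the negative character that built up, though attack on C4 puts that charge on O8 and leaves the acetyl-bearing chain partly positive. The forecaster judged the barrier from the balance of these effects.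

And the overall energy? The forecaster reasoned that trading two pi bonds for two new single bonds would pay. It reasoned that the lost conjugation of the acetyl group and the strong carbonyl pi bond would mute the gain.

How high is the barrier? The setting, unless another is named: electronic energy, ωB97M-V/def2-TZVP//B3LYP-D3(BJ)/def2-SVP, the gas phase, with a barrier measured from the separated molecules. The calculation finds a barrier of 19.7 kcal/mol above the separated molecules, in electronic energy at ωB97M-V/def2-TZVP//B3LYP-D3(BJ)/def2-SVP in the gas phase. The blind forecast of 27.0 kcal/mol for the barrier in electronic energy above the separated molecules at ωB97M-V/def2-TZVP//B3LYP-D3(BJ)/def2-SVP in the gas phase turned out 7.3 kcal/mol too high.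

From where else can the climb be counted? The two partners also form a complex. Beside the first count stands a barrier of 22.7 kcal/mol above the complex of the two partners, in electronic energy at ωB97M-V/def2-TZVP//B3LYP-D3(BJ)/def2-SVP in the gas phase. The gap between the two zeros can be read at the level of the geometries as well. Counted from the complex of the two partners the barrier in electronic energy at B3LYP-D3(BJ)/def2-SVP in the gas phase is 5.7 kcal/mol higher than counted from the separated molecules. Keep basis-set superposition in mind: with a double-zeta basis, partners that sit close use each other's basis functions, so the complex and the saddle point both come out a few kcal/mol too low relative to the separated molecules.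

What do other levels make of the same structures? One set of structures, the saddle point and the minima on both sides as optimised at B3LYP-D3(BJ)/def2-SVP, gives a barrier in electronic energy above the separated molecules in the gas phase of 13.9 kcal/mol at B3LYP-D3(BJ)/def2-SVP, 13.5 kcal/mol at B3LYP-D3(BJ)/6-31G(d), 15.3 kcal/mol at PBE0-D3(BJ)/def2-TZVP, 17.1 kcal/mol at ωB97X-D/def2-SVP and 19.7 kcal/mol at ωB97M-V/def2-TZVP. Taken singly, in electronic energy in the gas phase, the change from B3LYP-D3(BJ)/def2-SVP to B3LYP-D3(BJ)/6-31G(d)//B3LYP-D3(BJ)/def2-SVP moves the barrier, counted from the separated molecules, by 0.4 kcal/mol: the two values count as about the same. Next, in electronic energy in the gas phase, the change from B3LYP-D3(BJ)/def2-SVP to PBE0-D3(BJ)/def2-TZVP//B3LYP-D3(BJ)/def2-SVP raises the barrier, counted from the separated molecules, by 1.4 kcal/mol. Then, in electronic energy in the gas phase, the change from B3LYP-D3(BJ)/def2-SVP to ωB97X-D/def2-SVP//B3LYP-D3(BJ)/def2-SVP raises the barrier, counted from the separated molecules, by 3.2 kcal/mol.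

Where does the step lead? The step gives a -29.6 kcal/mol reaction energy between the separate, relaxed molecules of the two sides, in electronic energy at ωB97M-V/def2-TZVP//B3LYP-D3(BJ)/def2-SVP in the gas phase. The blind forecast of -18.0 kcal/mol for the reaction energy in electronic energy between the separate, relaxed molecules of the two sides at ωB97M-V/def2-TZVP//B3LYP-D3(BJ)/def2-SVP in the gas phase turned out 11.6 kcal/mol too high. The path has a -26.5 kcal/mol reaction energy between the minima at the two ends of the path, in electronic energy at ωB97M-V/def2-TZVP//B3LYP-D3(BJ)/def2-SVP in the gas phase. The geometries' own level shows a -24.1 kcal/mol reaction energy between the minima at the two ends of the path, in electronic energy at B3LYP-D3(BJ)/def2-SVP in the gas phase.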